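Bonds to make and break, read off `N/[C:5](=[N:3]\O)[O:9][CH:1]=O>>N[C:5]([N:3](O)[CH:1]=O)=[O:9]`: C1-N3 has to form and C1-O9 has to break. This step is classed by the bonds that change in it: a carbon-nitrogen bond forms, a carbon-oxygen bond breaks, a carbon-oxygen single bond becomes a double bond and a carbon-nitrogen double bond becomes a single bond; the other members are steps that start from one molecule, taken from two public data sets and computed anew, that share this pattern. For the class it counts which bonds change and which of them share an atom, nothing else in the molecule; no member has more than 9 non-hydrogen atoms.

The reactant is an open chain built around C5. That carbon carries an amino group, a double bond to N3 and a single bond to O9. N3 bears a hydroxyl group, drawn on the same side of the double bond as the amino group and opposite O9. O9 is the bridging oxygen of a formate ester: its other neighbour, C1, is a formyl carbon with one hydrogen and a double bond to its own oxygen. Along the chain, C1 and N3 are three bonds apart, linked through O9 and C5. One molecule does everything here, and the formyl group has to pass from O9 to N3. At the saddle point, C1, N3, C5 and O9 make up a ring of four atoms. C5-O9 rises to a double bond and C5-N3 drops to a single bond. The product is a urea: C5 is now a carbonyl carbon with O9 as its oxygen, and N3 bears both the hydroxyl group and the formyl group.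

Counted from the minimum at the reactant end of the path: electronic energies, gas phase, geometries from B3LYP-D3(BJ)/def2-SVP throughout. This step's barrier is 26.3 kcal/mol at M06-2X/def2-TZVP and 24.0 kcal/mol at ωB97M-V/def2-TZVP: it moves by -2.3 kcal/mol. In its class, 50 steps computed alike, the same change comes to -2.9 kcal/mol in the median and to between -4.6 kcal/mol and -2.2 kcal/mol in eight of ten: this step lies inside that span. For a next step computed alike expect the barrier at ωB97M-V/def2-TZVP within 1.7 kcal/mol of its barrier at M06-2X/def2-TZVP plus the class's median: eight of ten or more of the counted steps lay inside. 2.3 kcal/mol is this step's miss with nothing added, 0.6 kcal/mol its miss with the median added (26.3 kcal/mol gives 23.4 kcal/mol, against 24.0 kcal/mol at ωB97M-V/def2-TZVP); the second is within the allowance. The 50 steps counted include this step.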